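`COC(OC)[C:8]1=[CH:6][C@@H:7]2[CH:2]=[CH:10][C@H:9]1[CH2:4][CH2:1]2`

The one substituent on the carbon frame of the reactant is a dimethoxymethyl group, and it stands on C8. The atom attached to C8 is therefore a carbon bonded to two oxygens, each oxygen carrying a methyl group, and that carbon also bears one hydrogen. C8 is one end of the double bond C6-C8, and C6, the other end, carries one hydrogen. The second double bond, C10-C2, has one hydrogen on each of its carbons and no other group. The bridgeheads C7 and C9 each carry one hydrogen. C4 and C1 are two plain methylene carbons with nothing else on them. C9 is bonded directly to the substituted carbon C8, whereas C7 reaches C8 through C6.

With its labels, the step is written `COC(OC)[C:8]1=[CH:6][C@@H:7]2[CH:2]=[CH:10][C@H:9]1[CH2:4][CH2:1]2>>COC(OC)[c:8]1[cH:6][cH:7][cH:2][cH:10][cH:9]1.[CH2:4]=[CH2:1]`.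

As drawn, from left to right, this step is a retro-Diels-Alder loss of an alkene from a bicyclooctadiene to an arene.

The reactant is an eight-carbon bicyclic frame in which three two-carbon bridges join C7 and C9: C6 and C8 in one, C2 and C10 in another, C4 and C1 in the third. Two bonds break, C7-C1 and C9-C4, and these are the two single bonds that tie the saturated bridge to the bridgeheads. Seen from those bonds, C7-C1 starts at a bridgehead whose ring neighbours C6 and C2 carry hydrogen alone, while C9-C4 starts at a bridgehead with the substituted carbon C8 on one side and C10 on the other. C4-C1 rises to a double bond, and those two carbons leave as ethene, each with its two hydrogens.

The six carbons left behind, C7, C6, C8, C9, C10 and C2, already form a six-membered ring in the reactant, and this ring becomes the benzene ring of the product. C7-C6, C7-C2, C8-C9 and C9-C10, drawn single in the reactant, gain double-bond character. C6-C8 and C10-C2, drawn double in the reactant, end up as ring bonds of the same benzene ring. C7 and C9 each keep their hydrogen and become ring carbons of the arene. The dimethoxymethyl group stays on C8 from start to end, and one molecule goes to two.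

A bond's progress is the share made of its change in Wiberg bond order from end to end of the path; the energies, electronic, in the gas phase, at B3LYP-D3(BJ)/def2-SVP, count from the minimum at the reactant end of the path. The step has a barrier of 29.0 kcal/mol and a reaction energy of -8.1 kcal/mol. At the saddle point C7-C1 measures 2.12 Å (bond order 0.47) and C9-C4 measures 2.08 Å (bond order 0.48). There the two breaking bonds have come 50% of their way on the mean; in its class, 43 steps computed alike, the median is 50% and eight of ten lie between 49% and 50%: this step lies at the upper edge of that span. These steps split at their median reaction energy, -10.3 kcal/mol: the more downhill half has its saddle points at a median of 49%, the other half at 50%: in this class the two halves do not part clearly; this step is of the less downhill half. From class to class: of the 87 classes computed alike, the third whose median reaction energies are the most downhill (-107.9 kcal/mol to -31.5 kcal/mol) has its classes' saddle points at a median of 27%, the middle third 39%, the third at the uphill end (-9.5 kcal/mol to +39.7 kcal/mol) 51%; this step's class, at -10.3 kcal/mol, is of the middle third; for related steps textbooks know this direction, the more downhill the earlier the saddle point, as the Hammond postulate.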